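Bonds to make and break, read off `C[N+:8](C)([C@@H:1](C(=O)C(F)(F)F)[CH3:7])[O-:6]>>O=C(C(F)(F)F)[CH:1]=[CH2:7].C[N:8](C)[OH:6]`: H7-O6 forms, H7-C7 breaks, C1-N8 breaks. As drawn, from left to right, this step is a Cope elimination.

Left side, one molecule: `[CH3:7][C@H:1](C(=O)C(F)(F)F)[N+:8](C)(C)[O-:6]`. N8 carries a formal plus charge and O6, bonded to it, a formal minus charge, which makes the whole molecule neutral. Besides O6, the nitrogen holds two methyl groups and C1. C1 is a stereocentre with four different substituents: a hydrogen, the methyl carbon C7, N8 and the carbonyl carbon of a trifluoroacetyl group. H7 is one of the three hydrogens on C7. On the left, O6 and H7 are linked through the chain N8, C1, C7.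

Right side, two molecules. The first, `[CH2:7]=[CH:1]C(=O)C(F)(F)F`, is a ketone with a vinyl group on one side of its carbonyl and the trifluoromethyl group on the other. C7-C1 rises to a double bond: C7 is the methylene end of the vinyl group, with two hydrogens, and C1 is its inner carbon, with one hydrogen and no stereocentre left. The second, `C[N:8](C)[OH:6]`, is dimethylhydroxylamine, where H7 is the hydroxyl hydrogen on O6. N8 and O6 carry no formal charge on this side.

Energies, geometries and harmonic frequencies alike come from B3LYP-D3(BJ)/def2-SVP, gas phase; each reaction energy is the difference between the separate, relaxed molecules of the two sides: what the product side has, less what the reactant side has; throughout this class one molecule becomes two; free energies are for ideal gases at 298.15 K, each species at 1 atm. For this step the calculation gives a reaction energy of 8.6 kcal/mol in electronic energy and of -9.2 kcal/mol in free energy: its correction is -17.8 kcal/mol. -15.0 kcal/mol is the entropy term by itself: splitting one molecule into two trades vibration for translation and rotation; beside the entropy term stands -2.8 kcal/mol of zero-point energy and thermal enthalpy. For the 8,144 computed steps of whatever class in which one molecule becomes two, the largest with 24 non-hydrogen atoms, the corrections have their median at -15.1 kcal/mol; -17.1 kcal/mol to -13.3 kcal/mol holds four in five; so a step of no known class is estimated by its electronic reaction energy less 15.1 kcal/mol, with 2.0 kcal/mol as the margin. The margin is too narrow for some kinds of splitting, though, which take off about 18 kcal/mol. In this class by itself 66 steps are counted: a median correction of -17.1 kcal/mol, with four in five from -18.4 kcal/mol to -16.2 kcal/mol; the step told here stands inside that range. The class's rule gives a further step's reaction energy in free energy as its electronic reaction energy less 17.1 kcal/mol, give or take 1.3 kcal/mol, that range's farthest reach from its median; the two margins come from how far the corrections scatter; the error of the level itself is in neither. The coarser rule, worked on this step, gives -6.5 kcal/mol where the calculation has -9.2 kcal/mol: 2.7 kcal/mol apart, outside the coarser rule's margin of 2.0 kcal/mol. With the class known, 8.6 kcal/mol less 17.1 kcal/mol comes to -8.5 kcal/mol, which leaves 0.7 kcal/mol to the computed -9.2 kcal/mol, inside the class's margin of 1.3 kcal/mol; of the two the class's rule lands nearer.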